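`c1ccc(-[c:4]2nc[cH:1][n:8][n:7]2)cc1.CC(=O)[C:6]#[CH:3]`

A phenyl group sits on C4 of the nitrogen-containing ring, between N7 and an unlabelled ring nitrogen. C1 of that ring carries hydrogen and stands between N8 and an unlabelled ring carbon. On the alkyne, an acetyl group sits on C6 and hydrogen on C3. The reaction as drawn is `c1ccc(-[c:4]2nc[cH:1][n:8][n:7]2)cc1.CC(=O)[C:6]#[CH:3]>>CC(=O)[c:6]1[c:4](-c2ccccc2)nc[cH:1][cH:3]1.[N:8]#[N:7]`.

As drawn, from left to right, this step is a Diels-Alder reaction of a triazine or pyridazine with an alkyne in which dinitrogen leaves in the same kinetic step.

From the saddle point the path followed at this level leads down to the aromatic ring and dinitrogen and passes the bicyclic adduct's geometry without stopping at a minimum.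

Which molecules stand on the two sides? On the left stands `c1ccc(-c2nccnn2)cc1`, a triazine whose six-membered ring holds three nitrogen and three carbon atoms, beside `C#CC(C)=O`, a terminal alkyne that is also a methyl ketone. On the right stand `CC(=O)c1cccnc1-c1ccccc1`, a pyridine with a single ring nitrogen, and `N#N`, dinitrogen.

Which bonds are new on the product side? C4-C6 forms and C1-C3 forms. These two bonds tie both alkyne carbons to the triazine ring, at two ring atoms with two further ring atoms on either path between them.

Which bonds are gone? C4-N7 breaks and N8-C1 breaks. N7 and N8 are the two atoms of the dinitrogen molecule on the right.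

Where do the groups stand in the new ring? C6 stands in the place that N7 held, and C3 in the place that N8 held. The acetyl-bearing C6 is bonded to the phenyl-bearing C4, whose other ring neighbour is the pyridine nitrogen. The hydrogen-bearing C3 is bonded to the hydrogen-bearing C1.

The two levels differ in how the energy is computed, not in the structures: the geometries are those of B3LYP-D3(BJ)/def2-SVP; all energies are electronic energies in the gas phase; each reaction energy is taken between the separate, relaxed molecules of the two sides.

For this step the calculation gives a reaction energy of -96.6 kcal/mol at B3LYP-D3(BJ)/def2-SVP and of -100.4 kcal/mol at ωB97M-V/def2-TZVP: the reaction energy shifts by -3.8 kcal/mol.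

Within the class, over 156 counted steps, the median shift is -2.1 kcal/mol and eight of ten fall between -3.2 kcal/mol and -1.1 kcal/mol; this step is among those counted and lies under that span.

For a further step in this class, the class's rule gives that step's reaction energy at ωB97M-V/def2-TZVP as the one at B3LYP-D3(BJ)/def2-SVP less 2.1 kcal/mol, allowing 1.1 kcal/mol, that span's farthest reach from its median; that margin is on the change of level alone.

This step by the rule: -96.6 kcal/mol less 2.1 kcal/mol comes to -98.7 kcal/mol; the value computed at ωB97M-V/def2-TZVP is -100.4 kcal/mol; the difference, 1.7 kcal/mol, is outside the margin.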